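Which bonds change in the reaction `F/[CH:3]=[CH:2]/[CH:9]=[CH:11]\[CH:10]=[CH:7]/[CH2:4]c1ccccc1>>F[CH2:3]\[CH:2]=[CH:9]/[CH:11]=[CH:10]\[CH:7]=[CH:4]\c1ccccc1`, and what barrier does it have? The bond H4-C3 forms and the bond H4-C4 breaks. The step drawn here, read from left to right, is a [1,7]-sigmatropic hydrogen shift. The reactant `F/[CH:3]=[CH:2]/[CH:9]=[CH:11]\[CH:10]=[CH:7]/[CH2:4]c1ccccc1` is an open chain of seven carbons, running C3, C2, C9, C11, C10, C7, C4, with a fluorine atom at one end and a phenyl ring at the other. Its three double bonds are C2-C3, C9-C11 and C7-C10, and single bonds stand between them. As drawn, the fluorine atom and C9 stand trans across C2-C3, C2 and C10 stand cis across C9-C11, and C11 and C4 stand cis across C7-C10. C4 is the saturated carbon of the chain: it bears the phenyl ring, H4 and a second hydrogen, and a single bond joins it to C7. C3, at the other end, bears the fluorine atom and one hydrogen, and a double bond joins it to C2. Along the chain, C4-C7 rises to a double bond, C9-C2 rises to a double bond and C10-C11 rises to a double bond, while C7-C10 drops to a single bond, C11-C9 drops to a single bond and C2-C3 drops to a single bond. The carbon-fluorine bond and the phenyl ring stand outside these changes. In the product `F[CH2:3]\[CH:2]=[CH:9]/[CH:11]=[CH:10]\[CH:7]=[CH:4]\c1ccccc1`, C3 is now a saturated carbon bearing the fluorine atom, the former H4 and a second hydrogen, and C4 is now a doubly bonded carbon bearing the phenyl ring and one hydrogen. As drawn, C3 and C11 stand cis across C2-C9, C9 and C7 stand cis across C10-C11, and C10 and the phenyl ring stand trans across C4-C7. B3LYP-D3(BJ)/def2-SVP for energies, geometries and harmonic frequencies alike, an ideal gas at 298.15 K and 1 atm; in this class one molecule passes through the saddle point, and barriers count from the reactant at its lowest located minimum. The Gibbs free energy of activation is the electronic barrier plus the changes in zero-point energy and thermal enthalpy, plus the entropy term, which is minus the temperature times the change in entropy. 20.9 kcal/mol in electronic energy, 20.6 kcal/mol in free energy: a correction of -0.3 kcal/mol. Four in five of 333 counted reactions of the class show a correction from -1.4 kcal/mol to 0.0 kcal/mol, median -0.6 kcal/mol; here it lies inside that range. A margin of 0.8 kcal/mol around the electronic barrier less 0.6 kcal/mol took in at least four in five of these reactions: keep it for a further reaction. Here: 20.9 kcal/mol less 0.6 kcal/mol leaves 20.3 kcal/mol, against 20.6 kcal/mol computed: 0.3 kcal/mol apart, inside the margin.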